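`CC[n:4]1[n:9][c:6](-c2ccoc2)[o:2][c:8]1=O`

C6-O2 and N4-C8 are the bonds to look at in `CC[n:4]1[n:9][c:6](-c2ccoc2)[o:2][c:8]1=O>>CC[N-:4][N+:9]#[C:6]c1ccoc1.O=[C:8]=[O:2]`. As drawn, from left to right, this step is a loss of carbon dioxide from a 1,3,4-oxadiazol-2(3H)-one to a nitrile imine. The reactant `CC[n:4]1[n:9][c:6](-c2ccoc2)[o:2][c:8]1=O` is built on a five-membered ring that runs from N4 through N9, C6, O2 and C8 and closes on N4. C8 is a carbonyl carbon, carrying an oxygen outside the ring besides its ring partners O2 and N4. N4 carries an ethyl group, attached through its methylene carbon. C6 carries a furyl group, bound through a ring carbon that is not adjacent to the furan oxygen. N9 carries no substituent. The product side holds two separate molecules. Both C6-O2 and N4-C8 are gone, and no pair of atoms that stood apart in the reactant is joined in the products. The first product, `CC[N-:4][N+:9]#[C:6]c1ccoc1`, is an open chain: the ethyl group on N4, then N9, then C6 with the furyl group. N4 bears a formal negative charge and N9 a formal positive charge, and C6-N9 is drawn as a triple bond. The other product, `O=[C:8]=[O:2]`, is carbon dioxide, made up of C8, its carbonyl oxygen and O2. C8-O2 rises to a double bond. Each reaction energy is taken between the separate, relaxed molecules of the two sides; both levels are run on one set of geometries, from B3LYP-D3(BJ)/def2-SVP; electronic energies in the gas phase are used throughout. From B3LYP/def2-SVP to B3LYP-D3(BJ)/def2-SVP this step's reaction energy goes from 44.7 kcal/mol to 48.8 kcal/mol, a shift of +4.1 kcal/mol. For this class (111 counted steps), the shift has its median at +4.6 kcal/mol; +3.9 kcal/mol to +5.1 kcal/mol holds eight of ten; among those counted, this step lies inside that span. On a further step of the class, add 4.6 kcal/mol to the value at B3LYP/def2-SVP, and the result estimates its reaction energy at B3LYP-D3(BJ)/def2-SVP, allowing 0.7 kcal/mol (how far the span above reaches from its median); the margin is on the shift between the two levels alone, not on how accurate either level is. For this step the rule yields 44.7 kcal/mol plus 4.6 kcal/mol, that is 49.3 kcal/mol, against 48.8 kcal/mol at B3LYP-D3(BJ)/def2-SVP; the difference, 0.5 kcal/mol, is inside the margin.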